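Study notes, this saddle point. The ring to hold in mind has six atoms, and its heavy atoms all carry labels in the drawn reaction: `C[CH:5]([N:6](N)[CH:2]=[CH2:3])[CH3:8]>>C[CH:5]=[CH2:8].N/[N:6]=[CH:2]\[CH3:3]`.

Reading the reactant `[CH2:3]=[CH:2][N:6](N)[CH:5](C)[CH3:8]`: N6 holds an amino group, the vinyl group through C2 with C3 at its end, and C5, which also bears a methyl group and the carbon C8. H8 sits on C8. Going round the ring: C3, C2, N6, C5, C8, H8, and back to C3. H8 passes from C8 to C3, so C3-H8 forms and C8-H8 breaks. C5-N6 breaks too. C5-C8 rises to a double bond, N6-C2 rises to a double bond, and C2-C3 drops to a single bond. The two pieces that come apart are `C=CC` and `C/C=N\N`.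

The structures of the saddle point and of the minima on both sides were optimised at B3LYP-D3(BJ)/def2-SVP in the gas phase. Then B3LYP/def2-SVP and ωB97M-V/def2-TZVP are single points on those structures. What is open: how far does going from the geometry's own level to each of the others shift the barrier? How high is the barrier at each level? What does the reaction energy come to?

One convention before any energy: unless something else is named, an energy here is an electronic energy at B3LYP-D3(BJ)/def2-SVP in the gas phase, and a barrier is counted from the minimum at the reactant end of the path.

What does the dispersion term do here? By the calculation, at B3LYP-D3(BJ)/def2-SVP, in electronic energy, the D3(BJ) dispersion term lowers the barrier, counted from the minimum at the reactant end of the path, by 1.3 kcal/mol. Next comes the other shift. In the computed numbers, set against B3LYP-D3(BJ)/def2-SVP, ωB97M-V/def2-TZVP//B3LYP-D3(BJ)/def2-SVP raises the barrier, counted from the minimum at the reactant end of the path, by 5.6 kcal/mol, both in electronic energy in the gas phase.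

Now the barriers themselves, with the geometry's own level at the front and the same order behind it. For this step, keeping the structures of the saddle point and of the minima on both sides as B3LYP-D3(BJ)/def2-SVP gave them, the barrier in electronic energy above the minimum at the reactant end of the path in the gas phase is 53.6 kcal/mol at B3LYP-D3(BJ)/def2-SVP, 54.9 kcal/mol at B3LYP/def2-SVP and 59.2 kcal/mol at ωB97M-V/def2-TZVP.

Now the energy between the two ends of the path, level by level. The step at the geometry's own level has a reaction energy in electronic energy between the minima at the two ends of the path at B3LYP-D3(BJ)/def2-SVP in the gas phase that comes to 11.8 kcal/mol. Beside it stands a reaction energy in electronic energy between the minima at the two ends of the path at B3LYP/def2-SVP//B3LYP-D3(BJ)/def2-SVP in the gas phase that comes to 9.6 kcal/mol. The third entry in my notes is a reaction energy in electronic energy between the minima at the two ends of the path at ωB97M-V/def2-TZVP//B3LYP-D3(BJ)/def2-SVP in the gas phase that comes to 11.3 kcal/mol.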